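The bonds at issue in `[CH:5]#[N+:3][NH-:9].CCS(=O)(=O)[C:8]#[N:6]>>CCS(=O)(=O)[c:8]1[nH:9][n:3][cH:5][n:6]1` are two new ones: C5-N6 forms between the terminal carbon of one molecule and the cyano nitrogen of the other, and N9-C8 forms between the terminal nitrogen of the first molecule and the cyano carbon of the second. No bond is drawn as cut outright: C5-N3 and N6-C8, each a triple bond in the reactants, stand as ring bonds in the product. The first molecule is the parent nitrile imine, a chain of the three atoms C5, N3 and N9. N3 carries the formal positive charge and N9 the formal negative charge, and C5 and N9 each carry one hydrogen and no further group. The second molecule is ethanesulfonyl cyanide. Its cyano carbon C8 is bonded directly to the sulfur of the sulfonyl group, and that sulfur carries two oxygens and an ethyl group. The product has a new five-membered ring of three nitrogen atoms and two carbon atoms. C8 now bears N9, N6 and the sulfonyl group, C5 bears N3, N6 and its hydrogen, and the formal charges of N3 and N9 are gone.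

55 reactions that we have computed ourselves make up a card (a summary in numbers, counted over reactions of one class) of this reaction's class: each is, as drawn, a 1,3-dipolar cycloaddition of a nitrile imine to a nitrile; without exception they pair a nitrile imine with a nitrile whose cyano group stands on a saturated carbon or an aromatic ring, a cyanoformate ester, a carbamoyl cyanide, a sulfonyl cyanide, or an N,N-disubstituted cyanamide. At ωB97M-V/def2-TZVP//B3LYP-D3(BJ)/def2-SVP in the gas phase, all energies are electronic; a barrier counts from the separated molecules. The card's barriers: median 5.7 kcal/mol; eight in ten from 2.1 kcal/mol to 8.5 kcal/mol. Estimating each member by the median of all the others gives a mean absolute error of 2.3 kcal/mol, and 47% of the members come out within two kcal/mol. For this reaction the estimate, the median of the other members, is 5.8 kcal/mol. 1.5 kcal/mol is the barrier from this reaction's own calculation. The range of eight in ten of the card's barriers has this one under its lower end. Estimate and calculation lie 4.3 kcal/mol apart, the estimate too high; on the mean the card errs by 2.3 kcal/mol, so this miss is the larger. At the saddle point, C5-N6 spans 1.96 Å to 2.38 Å over the card's middle eight tenths, is estimated at 2.11 Å and calculated at 2.43 Å; N9-C8 spans 2.14 Å to 2.70 Å over the card's middle eight tenths, is estimated at 2.34 Å and calculated at 2.06 Å. Which of the two forming bonds is the longer, the estimate has wrong: it says N9-C8, the calculation C5-N6.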